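Methyl member: `C[C:6]([CH:3]=[CH2:4])=[CH2:1].N#C[C:8]#[CH:7]>>C[C:6]1=[CH:3][CH2:4][CH:7]=[C:8](C#N)[CH2:1]1`. Ethyl member: `CC[C:6]([CH:3]=[CH2:4])=[CH2:1].N#C[C:8]#[CH:7]>>CC[C:6]1=[CH:3][CH2:4][CH:7]=[C:8](C#N)[CH2:1]1`. As drawn, from left to right, either reaction is a Diels-Alder reaction with an alkyne as the dienophile.

The single change between the two structures lies on C6, which carries a methyl group in the methyl member and an ethyl group in the ethyl member. Everything else in the drawing is common to both. The diene is a chain of four carbons, C1, C6, C3 and C4, with double bonds at C6-C1 and C4-C3 and a single bond at C3-C6. Its partner is an alkyne whose triple bond joins C7 and C8, with a hydrogen on C7 and a cyano group on C8. Two bonds form, C4-C7 and C1-C8, and no bond breaks. C6-C1 and C4-C3 each drop to a single bond, and C3-C6 rises to a double bond. C7-C8, a triple bond in the alkyne, is a double bond in the product. The changed group stands on C6, an atom that takes part in neither new bond and is bonded directly to C1, a carbon of the new bond C1-C8. The product of each member is a six-membered carbon ring, running C1, C6, C3, C4, C7, C8, with C1 and C4 as its methylene carbons.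

The energies at both levels rest on the geometries optimised at B3LYP-D3(BJ)/def2-SVP; no lower barrier is named where the two lie within 1.0 kcal/mol; either member's barrier starts from the separated molecules; the kind of energy and the medium stay the same throughout: electronic energy, in the gas phase. At B3LYP/def2-SVP the barrier is 20.6 kcal/mol for the methyl member and 20.3 kcal/mol for the ethyl member: the two lie 0.3 kcal/mol apart, too close to call. At B3LYP-D3(BJ)/def2-SVP one finds a barrier of 13.8 kcal/mol for the methyl member and of 12.6 kcal/mol for the ethyl member: the ethyl member has the lower barrier, by 1.2 kcal/mol. Going from B3LYP/def2-SVP to B3LYP-D3(BJ)/def2-SVP, the barrier of the methyl member moves by -6.8 kcal/mol, that of the ethyl member by -7.7 kcal/mol; the ethyl member's barrier less the methyl member's makes a gap of -0.3 kcal/mol before the change and of -1.2 kcal/mol after, a move of 0.9 kcal/mol. Over 215 counted pairs, made of 239 reactions of this class, a single barrier moves by a median of 8.9 kcal/mol, the gap of a pair by a median of 0.4 kcal/mol, signs left aside; eight of ten gaps stay within 1.2 kcal/mol; of the 133 pairs with a called gap at B3LYP/def2-SVP the order is the same at B3LYP-D3(BJ)/def2-SVP for 114, the other way round for none and too close to call for 19; the class's count takes in this pair too. Where a further pair of the class comes in, what the gap is at B3LYP/def2-SVP serves as the estimate at B3LYP-D3(BJ)/def2-SVP, and eight of ten stay within 1.2 kcal/mol of that; the barriers themselves move at least twice as far: 8.9 kcal/mol in the median against 0.4 kcal/mol; the 1.2 kcal/mol comes from the spread of the gaps' moves and says nothing of the error of either level. For this pair the gap's move is 0.9 kcal/mol: within the 1.2 kcal/mol that covers eight cases of ten; at B3LYP/def2-SVP the two are too close to call; at B3LYP-D3(BJ)/def2-SVP the ethyl member has the lower barrier.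

How often such an estimate holds was counted on some computed cases of the class; for further cases it may hold less often.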